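`CCC(=O)c1ccc(-[c:7]2[n:4][s:2][c:6](=O)[o:8]2)cc1`

The bonds to account for are C7-O8 and S2-C6, two bonds that break, in `CCC(=O)c1ccc(-[c:7]2[n:4][s:2][c:6](=O)[o:8]2)cc1>>CCC(=O)c1ccc([C:7]#[N+:4][S-:2])cc1.O=[C:6]=[O:8]`.

The step drawn here, read from left to right, is a loss of carbon dioxide from a 1,3,4-oxathiazol-2-one to a nitrile sulfide.

The reactant, `CCC(=O)c1ccc(-[c:7]2[n:4][s:2][c:6](=O)[o:8]2)cc1`, is built around a five-membered heterocycle. Its ring runs from C7 to N4, from N4 to S2, from S2 to C6, from C6 to O8, and from O8 back to C7. C6 is the ring's carbonyl carbon: besides S2 and O8 it carries an unlabelled oxygen of its own, joined by a double bond. C7 has a different third partner, a benzene ring. On that benzene ring, para to C7, stands a propanoyl group, which makes the reactant an aryl ethyl ketone as well as a heterocycle.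

Break C7-O8 and the ring opens. Break S2-C6 as well and the opened chain comes apart into two molecules. One is carbon dioxide, `O=[C:6]=[O:8]`: C6 now has only its two oxygens as partners, O8 and the unlabelled one, and C6-O8 rises to a double bond. The other is the nitrile sulfide `CCC(=O)c1ccc([C:7]#[N+:4][S-:2])cc1`. In it C7 has N4 as its sole partner from the old ring, and C7-N4 is drawn as a triple bond. N4 bears a formal positive charge. S2 is the end atom of the chain, bonded to N4 alone, and bears a formal negative charge. Neither product holds a bond between atoms that were apart in the reactant.

By reaction energy is meant the difference between the separate, relaxed molecules of the two sides; the comparison is of electronic energies in the gas phase; only the level of the energy changes: the geometries are those of B3LYP-D3(BJ)/def2-SVP.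

This step's reaction energy is 14.3 kcal/mol at B3LYP-D3(BJ)/def2-SVP and 11.4 kcal/mol at B3LYP-D3(BJ)/def2-TZVP: a shift of -2.9 kcal/mol.

Among the 261 steps counted for this class, the median shift is -2.9 kcal/mol and eight of ten fall between -3.2 kcal/mol and -2.2 kcal/mol; this step, one of those counted, lies inside that span.

For a further step of this class, the estimate of the reaction energy at B3LYP-D3(BJ)/def2-TZVP is the value at B3LYP-D3(BJ)/def2-SVP less 2.9 kcal/mol; the margin is 0.7 kcal/mol, as far as that span reaches from the median; what the margin covers is the shift's spread among the counted steps, not the error of either level.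

On this step 14.3 kcal/mol less 2.9 kcal/mol gives 11.4 kcal/mol, which is the value computed at B3LYP-D3(BJ)/def2-TZVP to the tenth. With the geometries unchanged, a better level, ωB97M-V/def2-TZVP, gives this step a reaction energy of +22.1 kcal/mol.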